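`c1cc(/[CH:3]=[CH:8]/[CH2:5][O:1][CH:4]=[CH2:6])co1`

Notes to self on the vinyl ether rearrangement. One bond has to be made, C6-C3, and one has to go, O1-C5. Around them the drawn double bonds move over. C4-O1 rises to a double bond and C5-C8 rises to a double bond. C6-C4 drops to a single bond and C8-C3 drops to a single bond.

The starting material is `c1cc(/[CH:3]=[CH:8]/[CH2:5][O:1][CH:4]=[CH2:6])co1`. Reading along the chain: C6 is the methylene end of the vinyl group, C4 carries the ether oxygen O1, O1 is attached to the methylene carbon C5, then come C8 and C3, and C3 bears the furan ring. The product is `c1cc([C@H:3]([CH2:6][CH:4]=[O:1])[CH:8]=[CH2:5])co1`. Here C3 has become a stereocentre that carries the furan ring, a vinyl group made of C8 and C5, and the C6 methylene leading to the aldehyde carbon C4.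

At the saddle point the reacting atoms O1, C4, C6, C3, C8 and C5 form a ring of six atoms, and the calculation finds it in the chair shape.

What is open: how high is the barrier, what is the energy of reaction, and how does each number read at the other levels tried on these structures?

Convention before any energy: what follows is electronic energy at B3LYP-D3(BJ)/def2-SVP in the gas phase wherever nothing else is named, with each barrier counted from the reactant at its lowest located minimum.

At the level of the geometry, the optimised structures yield a 28.5 kcal/mol barrier in electronic energy above the reactant at its lowest located minimum at B3LYP-D3(BJ)/def2-SVP in the gas phase. The product side comes with a -10.5 kcal/mol reaction energy in electronic energy between the separate, relaxed molecules of the two sides at B3LYP-D3(BJ)/def2-SVP in the gas phase.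

Same name without the dispersion term next. Single points give a 32.5 kcal/mol barrier in electronic energy above the reactant at its lowest located minimum at B3LYP/def2-SVP//B3LYP-D3(BJ)/def2-SVP in the gas phase. Beside it stands a -8.0 kcal/mol reaction energy in electronic energy between the separate, relaxed molecules of the two sides at B3LYP/def2-SVP//B3LYP-D3(BJ)/def2-SVP in the gas phase. On the term itself: at B3LYP-D3(BJ)/def2-SVP, in electronic energy, the D3(BJ) dispersion term lowers the barrier, counted from the reactant at its lowest located minimum, by 4.0 kcal/mol.

Then the other basis set under the same name. Here I get a 26.3 kcal/mol barrier in electronic energy above the reactant at its lowest located minimum at B3LYP-D3(BJ)/6-31G(d)//B3LYP-D3(BJ)/def2-SVP in the gas phase. Against the starting level, going from B3LYP-D3(BJ)/def2-SVP to B3LYP-D3(BJ)/6-31G(d)//B3LYP-D3(BJ)/def2-SVP, in electronic energy in the gas phase, lowers the barrier, counted from the reactant at its lowest located minimum, by 2.3 kcal/mol. The reaction side reads a -11.6 kcal/mol reaction energy in electronic energy between the separate, relaxed molecules of the two sides at B3LYP-D3(BJ)/6-31G(d)//B3LYP-D3(BJ)/def2-SVP in the gas phase.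

Now the next name on my list. The computed value is a 32.0 kcal/mol barrier in electronic energy above the reactant at its lowest located minimum at PBE0-D3(BJ)/def2-SVP//B3LYP-D3(BJ)/def2-SVP in the gas phase. As a shift, going from B3LYP-D3(BJ)/def2-SVP to PBE0-D3(BJ)/def2-SVP//B3LYP-D3(BJ)/def2-SVP, in electronic energy in the gas phase, raises the barrier, counted from the reactant at its lowest located minimum, by 3.5 kcal/mol. With it comes a -11.6 kcal/mol reaction energy in electronic energy between the separate, relaxed molecules of the two sides at PBE0-D3(BJ)/def2-SVP//B3LYP-D3(BJ)/def2-SVP in the gas phase.

The remaining level differs in both parts of its name. It has a 32.8 kcal/mol barrier in electronic energy above the reactant at its lowest located minimum at ωB97X-D/6-311+G(d,p)//B3LYP-D3(BJ)/def2-SVP in the gas phase. For the shift, going from B3LYP-D3(BJ)/def2-SVP to ωB97X-D/6-311+G(d,p)//B3LYP-D3(BJ)/def2-SVP, in electronic energy in the gas phase, raises the barrier, counted from the reactant at its lowest located minimum, by 4.2 kcal/mol. Its product side is a -14.5 kcal/mol reaction energy in electronic energy between the separate, relaxed molecules of the two sides at ωB97X-D/6-311+G(d,p)//B3LYP-D3(BJ)/def2-SVP in the gas phase.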